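Which groups sit on the reacting atoms of `O=[C:6]1[CH2:5][C@H:8](c2ccc(C(F)(F)F)cc2)[O:9]1>>O=[C:6]=[O:9].FC(F)(F)c1ccc([CH:8]=[CH2:5])cc1`? C8 carries one hydrogen and a benzene ring, and that ring has a trifluoromethyl group para to C8. C5, its neighbour, carries two hydrogens and no other group. C6 is a carbonyl carbon. O9 is bonded to C6 and to C8 and to nothing else.

The step drawn here, read from left to right, is a loss of carbon dioxide from a beta-lactone ([2+2] cycloreversion to an alkene).

What is the molecule on the left? `O=[C:6]1[CH2:5][C@H:8](c2ccc(C(F)(F)F)cc2)[O:9]1` is a single reactant with a four-membered ring of three carbons and one oxygen. The ring bears a carbonyl group, whose oxygen lies outside the ring. C8 is a stereocentre, drawn with one defined configuration.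

What stands on the right? There are two molecules. `O=[C:6]=[O:9]` is carbon dioxide, with C6 at its centre and O9 as one of its two oxygens. `[CH2:5]=[CH:8]c1ccc(C(F)(F)F)cc1` is the alkene, a styrene with the trifluoromethyl group para to the vinyl group. In it, C8 is the alkene carbon bonded to the benzene ring, and C5 is the terminal methylene carbon. C8 is no stereocentre on this side.

Which bonds are gone? C5-C6 and C8-O9 break. These two ring bonds share no atom.

Which bonds are new on the product side? No pair of atoms becomes bonded that was unbonded on the left. C5-C8 rises to a double bond, the alkene bond. O9-C6 rises to a double bond, the second carbon-oxygen double bond of carbon dioxide.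

Reaction energies are differences between the separate, relaxed molecules of the two sides; the comparison is of electronic energies in the gas phase; only the level of the energy changes: the geometries are those of B3LYP-D3(BJ)/def2-SVP.

At B3LYP-D3(BJ)/def2-SVP this step's reaction energy is -11.9 kcal/mol; at ωB97M-V/def2-TZVP it is -10.1 kcal/mol; that is a shift of +1.8 kcal/mol.

For this class (172 counted steps), the same change of level shifts the reaction energy by +1.2 kcal/mol in the median, by +0.3 kcal/mol to +1.7 kcal/mol in eight of ten; this step is among those counted and lies over that span.

For a further step in this class, the estimate of the reaction energy at ωB97M-V/def2-TZVP is the value at B3LYP-D3(BJ)/def2-SVP plus 1.2 kcal/mol; the margin is 0.9 kcal/mol, as far as that span reaches from the median; the margin tells how well the one level can stand in for the other in this class, not how accurate either is.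

On this step: -11.9 kcal/mol plus 1.2 kcal/mol gives -10.7 kcal/mol; the calculation at ωB97M-V/def2-TZVP has -10.1 kcal/mol, a gap of 0.6 kcal/mol, inside the margin; since the margin is the span's longer side, a step beyond the end nearer the median can still lie inside it.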